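Consider what a forecaster had to work with in this case: the drawn structures, the bonds that change, the level and the medium. What could not be seen was any energy, any length or any bond order from the calculation. The reaction as drawn is `CC(=O)[C:2](C)=[N+:7]=[N-:9].C[C:8]#[C:5]C1OCCO1>>CC(=O)[C@@:2]1(C)[N:7]=[N:9][C:8](C)=[C:5]1C1OCCO1`. The step drawn here, read from left to right, is a 1,3-dipolar cycloaddition of a diazo compound to an alkyne. Partner A is `CC(=O)[C:2](C)=[N+:7]=[N-:9]`, which bears C2, N7 and N9, and partner B is `C[C:8]#[C:5]C1OCCO1`, which bears C5 and C8.

In partner A, C2 bears a methyl group and an acetyl group and is bonded to N7, and N7 is bonded to the terminal N9. In partner B, a triple bond joins C5 and C8; C5 carries the dioxolane ring and C8 a methyl group. As drawn, C2-C5 forms and N9-C8 forms, so a five-membered ring closes through C2, N7, N9, C8 and C5. That ring as drawn holds a double bond between N7 and N9 and another between C8 and C5.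

The forecaster reasoned that the acetyl group would withdraw electron density from C2 and reduce the nucleophilic character of that atom. It judged the alkyne to be only weakly activated, its methyl group a mild donor and its acetal roughly neutral. The forecaster thought that the methyl and acetyl groups at the new quaternary centre on C2 would add to the barrier. The forecaster judged that one figure for the barrier above the complex of the two partners would cover all of these effects. For the geometry, it reasoned that C2 would be the more nucleophilic end of the dipole and that the alkyne carbon bearing the acetal would be the more electrophilic site, though the latter premise is probably mistaken, as the methyl-bearing C8 should be the more electrophilic alkyne carbon. The forecaster expected the carbon-carbon bond to be more advanced than the nitrogen-carbon bond, with both still long. It concluded that the transition state would be central, given the barrier it had estimated.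

Here the level is ωB97M-V/def2-TZVP//B3LYP-D3(BJ)/def2-SVP in the gas phase, energies are told in electronic energy and a barrier is measured from the complex of the two partners, save where something else is named. The path runs in one stage, and the saddle point carries a single imaginary frequency of 424i cm-1.

How high does that saddle point stand, and how much does the description of the medium matter? At B3LYP-D3(BJ)/def2-SVP, in electronic energy, the SMD (solvation model based on density) continuum model of toluene in place of the gas phase moves the barrier, counted from the complex of the two partners, by 0.3 kcal/mol: the two values count as about the same. For the polar medium examined, at B3LYP-D3(BJ)/def2-SVP, in electronic energy, the SMD (solvation model based on density) continuum model of acetonitrile in place of the gas phase moves the barrier, counted from the complex of the two partners, by 0.7 kcal/mol: the two values count as about the same. Across the methods compared, with the saddle point and the minima on both sides kept as optimised at B3LYP-D3(BJ)/def2-SVP, the barrier in electronic energy above the complex of the two partners in the gas phase comes to 20.7 kcal/mol at B3LYP-D3(BJ)/def2-SVP, 23.1 kcal/mol at B3LYP/6-31G(d), 22.1 kcal/mol at B3LYP-D3(BJ)/def2-TZVP, 23.2 kcal/mol at ωB97X-D/def2-SVP and 22.2 kcal/mol at ωB97M-V/def2-TZVP. The blind forecast of 22.0 kcal/mol for the barrier in electronic energy above the complex of the two partners at ωB97M-V/def2-TZVP//B3LYP-D3(BJ)/def2-SVP in the gas phase came out 0.2 kcal/mol too low, which counts as a hit. Beyond the saddle point the path reaches the product, with a reaction energy of -45.6 kcal/mol between the minima at the two ends of the path, in electronic energy at ωB97M-V/def2-TZVP//B3LYP-D3(BJ)/def2-SVP in the gas phase.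

The geometry of the saddle point comes next. There the reacting atoms form a ring of five atoms, and the arrangement of the carbonyl group on C2 is s-trans. The new carbon-carbon bond ends as C2-C5 at 1.51 Å at the product end of the path, and the optimised saddle point has C2-C5 at 2.28 Å at the transition state. The forecast of 2.25 Å for C2-C5 came out 0.03 Å too short, which counts as a hit. The new nitrogen-carbon bond ends as N9-C8 at 1.44 Å at the product end of the path, and the saddle point has N9-C8 at 2.22 Å at the transition state. The forecast of 2.45 Å for N9-C8 came out 0.23 Å too long.

What of the electrons at this point? The charges are IAO charges and the bond orders are of Wiberg's kind, in the IAO basis, at B3LYP-D3(BJ)/def2-SVP. The bond order of C2-C5 at the transition state, 0.28, and that of N9-C8, 0.29, are about the same. Within the old framework, the computed structure has a C2-N7 bond order of 1.24 at the transition state, a C5-C8 bond order of 2.45 and an N7-N9 bond order of 2.26. Between the two molecules, partner A has given up 0.06 e of charge at the transition state, and partner B has taken up 0.06 e of charge at the transition state. In the motion across the saddle point, C2-C5 makes up 51% of the stretching of the two forming bonds in the imaginary mode, and N9-C8 makes up 49% of the stretching of the two forming bonds in the imaginary mode.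

How far along the path does the saddle point lie? C2-C5 stands at 28% of its change in bond order at the transition state, and N9-C8 stands at 26% of its change in bond order. On average the two forming bonds stand at 27% of their change in bond order. The blind forecast that the transition state would be central does not hold: the saddle point is early.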